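Which bonds have to be made and broken in `c1coc(/[C:6](=[CH:7]\CCC[CH:1]=[CH2:5])[CH:8]=[CH2:2])n1>>c1coc([C:6]2=[CH:8][CH2:2][CH2:5][C@@H:1]3CCC[C@@H:7]32)n1`? The two bonds to make are C7-C1 and C2-C5. The drawing breaks no bond outright: C7-C6, C8-C2 and C1-C5 each drop to a single bond, and C6-C8 rises to a double bond.

As drawn, from left to right, this step is an intramolecular Diels-Alder reaction.

What does the drawn product look like? It has a six-membered ring fused to a five-membered ring. The ring with oxygen and nitrogen stays on C6, and three methylene groups link C7 and C1 in both structures.

Where does the saddle point come from? It and the minima on both sides were optimised at B3LYP-D3(BJ)/def2-SVP, and every other level here is a single point on those geometries. Its shape is cis: the two rings meet at a reacting carbon-carbon bond, and the ring fusion is cis.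

How high is the barrier at the level of the geometry, and what is the reaction energy there? The setting, unless another is named: electronic energy, B3LYP-D3(BJ)/def2-SVP, the gas phase, with a barrier measured from the reactant at its lowest located minimum. For the climb to the saddle point, the calculation gives a 19.4 kcal/mol barrier above the reactant at its lowest located minimum, in electronic energy at B3LYP-D3(BJ)/def2-SVP in the gas phase. The whole step comes with a reaction energy that comes to -40.7 kcal/mol between the reactant and the product, each at its lowest located minimum, in electronic energy at B3LYP-D3(BJ)/def2-SVP in the gas phase.

What do the other levels give, and how large is each shift against the geometry's own level? Two single points remain, each with its own functional and its own basis set.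

Take ωB97M-V/def2-TZVP next. This single point yields a 23.8 kcal/mol barrier above the reactant at its lowest located minimum, in electronic energy at ωB97M-V/def2-TZVP//B3LYP-D3(BJ)/def2-SVP in the gas phase. For the step as a whole it yields a reaction energy that comes to -43.9 kcal/mol between the reactant and the product, each at its lowest located minimum, in electronic energy at ωB97M-V/def2-TZVP//B3LYP-D3(BJ)/def2-SVP in the gas phase. How large is the shift in the barrier? With B3LYP-D3(BJ)/def2-SVP as the reference, ωB97M-V/def2-TZVP//B3LYP-D3(BJ)/def2-SVP gives a barrier, counted from the reactant at its lowest located minimum, that is 4.4 kcal/mol higher, in electronic energy in the gas phase.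

That leaves ωB97X-D/6-311+G(d,p). Here the climb comes out as a 24.3 kcal/mol barrier above the reactant at its lowest located minimum, in electronic energy at ωB97X-D/6-311+G(d,p)//B3LYP-D3(BJ)/def2-SVP in the gas phase. The step as a whole has a reaction energy that comes to -44.9 kcal/mol between the reactant and the product, each at its lowest located minimum, in electronic energy at ωB97X-D/6-311+G(d,p)//B3LYP-D3(BJ)/def2-SVP in the gas phase. And the shift in the barrier for this last single point? With B3LYP-D3(BJ)/def2-SVP as the reference, ωB97X-D/6-311+G(d,p)//B3LYP-D3(BJ)/def2-SVP gives a barrier, counted from the reactant at its lowest located minimum, that is 4.9 kcal/mol higher, in electronic energy in the gas phase.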